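`CC(C)[C@:2](C(C)(C)C)([C:1](=[O:7])[O-:3])[N+:4](=[O:5])[O-:6]`

Notes for later, on a small step with plenty to track. The bond to break is C1-C2, and the drawing marks no bond as forming. Here is the step as drawn: `CC(C)[C@:2](C(C)(C)C)([C:1](=[O:7])[O-:3])[N+:4](=[O:5])[O-:6]>>CC(C)[C:2](C(C)(C)C)=[N+:4]([O-:5])[O-:6].[C:1](=[O:7])=[O:3]`. The step drawn here, read from left to right, is a loss of carbon dioxide from a nitroacetate anion.

Reading the left side atom by atom: C2 is a stereocentre with four groups on it, an isopropyl group, a tert-butyl group, the carboxylate carbon C1 and the nitro nitrogen N4. C1 holds O7 by a double bond and O3 by a single bond, and O3 bears a formal negative charge. N4 bears a formal positive charge, with O5 double-bonded and O6 single-bonded and formally negative.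

On the right side, C1 stands apart with O3 and O7 as carbon dioxide, neither oxygen charged. C2 now has three neighbours: the isopropyl carbon, the tert-butyl carbon and N4. N4 keeps its formal positive charge and holds O5 and O6 by single bonds, each oxygen formally negative. The isopropyl and tert-butyl groups stay on C2 on both sides.

Bond orders are Wiberg bond orders in the IAO basis. The drawing changes other bonds too. O3-C1 rises to a double bond. C2-N4 rises to a double bond. N4-O5 drops to a single bond.

Energies need their convention before they come up: the level is B3LYP-D3(BJ)/ma-def2-SVP (with p functions on hydrogen) in a conductor-like polarizable continuum model of water, the energies are given in electronic energy and a barrier is counted from the minimum at the reactant end of the path, unless something else is named; the geometries were optimised in that medium too. Along the path the bonds change in one stage.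

The bond to watch is C1-C2. Where on the path does it reach the midpoint of its change? C1-C2 has made half of its change by 47% of the stretch of the path in which the bonds change. Look at C1 and C2 at the next point. In the calculation, at 51% of the stretch of the path in which the bonds change, the electronic energy at B3LYP-D3(BJ)/ma-def2-SVP (with p functions on hydrogen) in a conductor-like polarizable continuum model of water is 13.1 kcal/mol above the minimum at the reactant end of the path, with C1-C2 at 2.16 Å (bond order 0.38).

Next, the saddle point, still with C1 and C2 in view. Where does the transition state lie? The transition state comes at 66% of the stretch of the path in which the bonds change. How far has C1-C2 come there? Early or late is judged here by the bond order: the breaking bond has come 74% of its way at the transition state (early under 40%, late over 60%), which makes it late; the place on the way, in per cent of the stretch, is a second measure. How high is the transition state? The calculation gives a 14.1 kcal/mol barrier at B3LYP-D3(BJ)/ma-def2-SVP (with p functions on hydrogen) in a conductor-like polarizable continuum model of water, in electronic energy, above the minimum at the reactant end of the path. Next to it stands an 18.6 kcal/mol barrier at ωB97M-V/def2-TZVP//B3LYP-D3(BJ)/ma-def2-SVP (with p functions on hydrogen) in a conductor-like polarizable continuum model of water, in electronic energy, above the minimum at the reactant end of the path.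

Past the saddle point, the atoms to look at are again C1 and C2. Along the computed path, at 74% of the stretch of the path in which the bonds change, the electronic energy at B3LYP-D3(BJ)/ma-def2-SVP (with p functions on hydrogen) in a conductor-like polarizable continuum model of water is 13.9 kcal/mol above the minimum at the reactant end of the path, with C1-C2 at 2.41 Å (bond order 0.15). The path goes on beyond the point at 74% of that stretch: the energy there is still 6.0 kcal/mol above the minimum at the product end of the path. The step as a whole carries a 7.9 kcal/mol reaction energy at B3LYP-D3(BJ)/ma-def2-SVP (with p functions on hydrogen) in a conductor-like polarizable continuum model of water, in electronic energy, between the minima at the two ends of the path.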